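A: Start with the ether as drawn, `C[C:3](C)([O:4][CH:6]=[CH2:5])[CH:9]=[CH2:2]`. C3 carries two methyl groups, the oxygen O4 and the vinyl group that runs from C9 to C2. On the other side of O4 sits a second vinyl group, C6 and C5.

B: And the product?

A: The aldehyde `C[C:3](C)=[CH:9][CH2:2][CH2:5][CH:6]=[O:4]`. O4-C3 breaks and C5-C2 forms. C6-O4 rises to a double bond and so does C3-C9, while C5-C6 drops to a single bond and C9-C2 drops to a single bond. The six reacting atoms form a ring at the transition state, and the path followed here has the boat shape.

B: What would one expect from the structures alone?

A: A forecaster who saw only the structures reasoned that the two methyl groups on C3 should steady a developing positive character there. It thought that the trisubstituted alkene of the product should help the cleavage too. The forecaster concluded that the carbon-oxygen bond would change ahead of the new carbon-carbon bond.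

B: Enough of a gap to expect an intermediate?

A: The forecaster reasoned that the path would still run in one stage, with one transition state. It reasoned that the new carbonyl and the trisubstituted alkene should make the reaction strongly exothermic, and it judged that the transition state would therefore be early.

B: And the height?

A: The forecaster thought of a typical chair value as its start. It expected the methyl groups to take something off and the boat shape to add something on.

B: Then let us walk the path. Conventions, please.

A: For the energies, what follows is electronic energy at B3LYP-D3(BJ)/def2-SVP in the gas phase wherever nothing else is named, with each barrier counted from the minimum at the reactant end of the path. For the bonds, bond orders are Wiberg bond orders in the IAO basis.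

B: Where do the two end bonds of the ring stand near the reactant end?

A: Look at the gap between C5 and C2 and at the bond from O4 to C3: 3% into the stretch of the path in which the bonds change, the electronic energy at B3LYP-D3(BJ)/def2-SVP in the gas phase stands at 12.7 kcal/mol above the minimum at the reactant end of the path; C5-C2 is 2.83 Å long (bond order 0.03), O4-C3 is 1.55 Å long (0.80).

B: How high is the top?

A: The calculation gives a 25.0 kcal/mol barrier in electronic energy above the minimum at the reactant end of the path at B3LYP-D3(BJ)/def2-SVP in the gas phase. On the same geometry it gives a 32.4 kcal/mol barrier in electronic energy above the minimum at the reactant end of the path at ωB97M-V/def2-TZVP//B3LYP-D3(BJ)/def2-SVP in the gas phase.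

B: Against the estimate?

A: On the height, the blind forecast of 31.0 kcal/mol for the barrier in electronic energy above the minimum at the reactant end of the path at B3LYP-D3(BJ)/def2-SVP in the gas phase came out 6.0 kcal/mol too high.

B: Where along the bond changes does that top lie?

A: The calculation finds that the transition state comes at 43% of the stretch of the path in which the bonds change. On the position, the blind forecast that the transition state would be early does not hold: judged by how far the bond changes have come, the transition state is central.

B: Which of the two bonds has come further there?

A: According to the bond orders, at the transition state, O4-C3 is further along than C5-C2. Over the whole stretch, O4-C3 is half changed at 33% of the stretch of the path in which the bonds change, and C5-C2 is half changed at 62% of that stretch.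

B: So the sequence?

A: On the sequence, the blind forecast that O4-C3 would change before C5-C2 along the path holds: along the path C5-C2 lags behind O4-C3.

B: Any pause between the two changes?

A: On the shape of the path, the forecast that the path would run in one stage holds: the path runs in one stage.

B: Finish at the product end. What do the same two contacts look like there?

A: At the close of the stretch the calculation shows the aldehyde chain joined at its new bond: 100% into the stretch of the path in which the bonds change, the electronic energy at B3LYP-D3(BJ)/def2-SVP in the gas phase stands at -2.8 kcal/mol above the minimum at the reactant end of the path; C5-C2 is 1.69 Å long (bond order 0.90), O4-C3 is 2.47 Å long (0.02).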